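Notes on this step, as drawn: `S(=O)(=O)(c1ccc(cc1)C)Nc1cc(/C=C/C(C[C@H]2[C@@H]([C@@H](O)[C@@H:1]([CH2:3]O2)[O:9][C:2](=[O:8])C)O)=O)ccc1>>[OH:8][C:2](C)=[O:9].c1(ccc(cc1)S(=O)(=O)Nc1cc(/C=C/C(C[C@H]2[C@H](O)[C@@H](O)[CH:1]=[CH:3]O2)=O)ccc1)C`

O8-H3 has to form, and O9-C1 and C3-H3 have to break. That is one new bond and two lost ones. As drawn, the step is a loss of acetic acid from an acetate. Three further bonds change in the drawing: C2-O8 becomes single, C2-O9 turns into a double bond, and C1-C3 rises to a double bond.

What sits on the reacting atoms? C1 carries the acetate through O9, and C2 is the acetate carbon, with O8 as its doubly bonded oxygen. C3 is bonded to C1 and to the ring oxygen, and H3 is one of its two hydrogens. The other ring neighbour of C1 bears a hydroxyl group. The ring is six-membered. The side chain with the ketone, the alkene and the sulfonamide holds none of the named atoms.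

Open questions: how stretched are O9-C1 and C3-H3 at the transition state, and how close is H3 to O8? Which bonds have changed the most there?

The optimised reactant has O9-C1 of length 1.44 Å at the start of the path and C3-H3 at 1.09 Å in the path's first minimum. The saddle point structure has lengths of 1.34 Å for O8-H3 and 2.04 Å for O9-C1 and 1.30 Å for C3-H3 in the transition structure. The acetic acid on the product side has an O8-H3 separation of 0.98 Å at the product end of the path.

Now for the electron count in each bond. Note that the bond orders are Wiberg's, by GFN2-xTB. For the three bonds that form or break, the computation returns an O8-H3 bond order of 0.34 at the saddle point, an O9-C1 bond order of 0.29 and a C3-H3 bond order of 0.47. Inside the acetate unit there is a C2-O8 bond order of 1.41 and a C2-O9 bond order of 1.49. Between the two ring carbons stands a C1-C3 bond order of 1.35.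

How high is the barrier, and where does the step finish? For the energies, gas-phase electronic energy is meant, measured from the minimum on the reactant side. Behind the energies and geometries stands the neural network potential OrbMol v2. The potential approximates ωB97M-V/def2-TZVPD. Every electronic energy carries a correction from a small network taught on similar steps at the potential's target DFT level. This step has a barrier of 54.5 kcal/mol. The two products come with a reaction energy of 4.3 kcal/mol from one end of the path to the other, with the products together as one complex. A single initial conformer lies behind the barrier. Zero-point energy is not part of the electronic energies, while a hydrogen moves in this step.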